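Two bonds have to be made in `COc1ccc([C:7]#[N+:2][CH2-:8])cc1.C[C:6]#[CH:5]>>COc1ccc([C:7]2=[N:2][CH2:8][CH:5]=[C:6]2C)cc1`, C7-C6 and C8-C5, and none has to be broken outright; C6-C5 drops to a double bond. That is where I begin with any drawing of this sort: what has to join to what, and what stays put.

Take the left-hand molecule, `[CH2-:8][N+:2]#[C:7]c1ccc(OC)cc1`. It is a nitrile ylide. The aryl ring with its methoxy group is attached to C7, C7 is drawn triple-bonded to N2, and N2 carries the plus charge and is joined to C8, a methylene end with the minus charge. The other molecule, `[CH:5]#[C:6]C`, is propyne: C6 carries the methyl group, C5 carries the one hydrogen, and a triple bond joins the two.

Now count neighbours. C7 starts with two, the aryl carbon and N2, and ends with three, the new one being C6. C8 starts with N2 and its two hydrogens and ends with C5 as a fourth neighbour. C5 and C6 each pick up one new carbon neighbour and stay joined to each other. N2 keeps the same two neighbours, C7 and C8, and no hydrogen moves anywhere.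

The product, `COc1ccc([C:7]2=[N:2][CH2:8][CH:5]=[C:6]2C)cc1`, is a five-membered ring of one nitrogen and four carbons. Going round it from N2 one meets C8, C5, C6 and C7, and then N2 again. The ring holds a double bond from the nitrogen to the aryl-bearing carbon and a second double bond between C5 and C6. Both formal charges of the ylide are gone, and the product is a neutral molecule. The drawing fixes one orientation of the alkyne: C6 ends up next to C7, so the methyl and aryl groups stand on neighbouring ring carbons, and C5 keeps its hydrogen next to C8. The methoxy group comes through untouched.

No structure was relaxed in a solvent: each number there rests on single points at the gas-phase geometries and is set against the gas phase; energies are electronic, at B3LYP-D3(BJ)/def2-SVP, the barrier counted from the complex of the two partners; 0.5 kcal/mol or less counts as about the same.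

The calculation finds a barrier of 12.7 kcal/mol in the gas phase for this step.

With the conductor-like model, acetonitrile raises the barrier by 0.6 kcal/mol; toluene raises it by 0.3 kcal/mol: the second counts as about the same as in the gas phase.

With SMD, acetonitrile raises the barrier by 0.5 kcal/mol; toluene raises it by 0.3 kcal/mol: both count as about the same as in the gas phase.

The conductor-like model and SMD lie within 0.5 kcal/mol of each other in the barrier, for each solvent.

The charges are IAO charges.

The labelled atoms are C7, the carbon carrying the aryl ring; N2, the nitrogen between it and C8; C8, the methylene carbon; C5, the alkyne carbon with the hydrogen; and C6, the alkyne carbon with the methyl group; at these atoms C7-C6 and C8-C5 form and C6-C5 drops to a double bond.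

Signs aside, the labelled atoms bear about as much charge at the transition state as at the reactant end of the path.

Of every 100 steps computed alike whose labelled atoms bear about as much charge, signs aside, at the transition state, acetonitrile in the conductor-like model lowers the barrier in 51, leaves it about the same in 33 and raises it in 16: this step is one of the 16 with the higher barrier; in SMD acetonitrile leaves this step's barrier about the same.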